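`C[Si-:9](C)[S@@H+:2]CCc1ccccc1Cl`

Where does H2 stand at the saddle point of this step?

Start from the drawing: `C[Si-:9](C)[S@@H+:2]CCc1ccccc1Cl>>C[SiH:9](C)[S:2]CCc1ccccc1Cl`.

As drawn, from left to right, this step is a shift of a hydrogen from sulfur to silicon in the Lewis adduct of a silylene with a single thiol molecule, the second half of the insertion into the S-H bond, computed in the gas phase.

Left side, atom by atom. Si9 carries two methyl groups and a formal negative charge. S2 carries a formal positive charge, H2, and a two-carbon chain ending on a benzene ring, with a chlorine on the ring carbon next to the point where the chain is attached. Si9 and S2 are bonded on both sides of the arrow. On the right, the former H2 sits on Si9 and both formal charges are gone. So one bond forms, Si9-H2, and one breaks, S2-H2. The neighbours of the reacting atoms are just the methyl groups on silicon and the chain carbon on sulfur.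

Open questions for later me: is H2 nearer sulfur or silicon at the top? Has one of the two bonds come further than the other? What happens to the Si9-S2 link, which is drawn single throughout? Which atom gives up electrons as H2 moves over?

Geometry goes first. The optimised transition state has lengths of 1.67 Å for Si9-H2 and 1.65 Å for S2-H2 at the transition state. For scale, the ends of the path have an S2-H2 distance of 1.35 Å at the reactant end of the path and an Si9-H2 distance of 1.49 Å at the product end of the path.

Now the electronic side. Bond orders are Wiberg bond orders in the IAO basis and charges are IAO charges. The transition state has an Si9-H2 bond order of 0.54 at the transition state and an S2-H2 bond order of 0.42. In terms of progress, Si9-H2 has made 60% of its change in bond order, and S2-H2 has made 60% of its change in bond order. At the transition state, Si9-H2 and S2-H2 are about equally far along. The calculation assigns a synchronicity of 1.00 at the transition state. The transition state is central, and the path runs in one stage.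

The link between the heavy atoms stands at an Si9-S2 bond order of 0.66 at the transition state.

Next, the electrons. Silicon has a charge of 0.29 e on Si9 at the reactant end of the path, then a charge of 0.54 e on Si9 at the transition state. Sulfur has a charge of 0.15 e on S2 at the reactant end of the path, then a charge of -0.11 e on S2 at the transition state. The migrating atom has a charge of 0.09 e on H2 at the reactant end of the path, then a charge of 0.04 e on H2 at the transition state.

Last come the energies: how high is the climb, and where does it end? What follows is enthalpy at B3LYP-D3(BJ)/def2-SVP in the gas phase, with each barrier counted from the reactant at its lowest located minimum, wherever nothing else is named. The climb comes out as a barrier of 6.9 kcal/mol above the reactant at its lowest located minimum, in enthalpy at B3LYP-D3(BJ)/def2-SVP in the gas phase. The step closes with a reaction energy of -53.4 kcal/mol between the reactant and the product, each at its lowest located minimum, in enthalpy at B3LYP-D3(BJ)/def2-SVP in the gas phase.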